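Let us begin with the ring of five atoms in which the bonds change, and put the whole reaction on the board: `CC(C)/[CH:5]=[S+:3]/[O-:6].C/[CH:7]=[CH:2]/CC#N>>CC(C)[C@@H:5]1[S:3][O:6][C@@H:2](CC#N)[C@@H:7]1C`. Going round, that ring runs C5, S3, O6, C2, C7 and back to C5. On the left, C5 carries the isopropyl group and is drawn double to S3, which bears the formal plus charge, and O6 bears the formal minus charge. In the alkene, C7 carries the methyl group and C2 the cyanomethyl group. Two bonds form, C5-C7 and O6-C2. C5-S3 drops to a single bond, and C7-C2 drops to a single bond.

As drawn, from left to right, this step is a 1,3-dipolar cycloaddition of a sulfine (a thiocarbonyl oxide) to an alkene. This sulfine has two forms, and this step starts from the one with the larger group on carbon across from the oxygen; its barrier and reaction energy count from that form alone.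

We take the endo transition state, with methyl as the reference group. What do we want to know? How high is this saddle point, from where do we count it, and does the number move when we keep the structures and change the level?

Before any height goes on the board, we fix our convention: unless the sentence names something else, read every energy as electronic energy at ωB97M-V/def2-TZVP on geometries from B3LYP-D3(BJ)/def2-SVP in the gas phase and every barrier as measured from the separated molecules. The calculation gives the step a barrier of 17.9 kcal/mol above the separated molecules, in electronic energy at ωB97M-V/def2-TZVP//B3LYP-D3(BJ)/def2-SVP in the gas phase.

Two partners offer a second start for the count: taken from the minimum that they form, the same saddle point carries a barrier of 26.1 kcal/mol above the complex of the two partners, in electronic energy at ωB97M-V/def2-TZVP//B3LYP-D3(BJ)/def2-SVP in the gas phase. One saddle point, two zeros, two numbers on the board. How far apart do the two zeros lie at the level that gave the geometries? Counted from the complex of the two partners the barrier in electronic energy at B3LYP-D3(BJ)/def2-SVP in the gas phase is 11.8 kcal/mol higher than counted from the separated molecules. The depth of the complex is no sharp number here: in a double-zeta basis close partners borrow each other's basis functions, and that lowers both the complex and the transition state by a few kcal/mol against the separated molecules.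

Now we leave the zero alone and hold the structures still. What does each level make of them? Keeping the structures of the saddle point and of the minima on both sides as B3LYP-D3(BJ)/def2-SVP gave them, the barrier in electronic energy above the separated molecules in the gas phase is 6.1 kcal/mol at B3LYP-D3(BJ)/def2-SVP, 15.5 kcal/mol at B3LYP-D3(BJ)/def2-TZVP, 11.0 kcal/mol at M06-2X/6-311+G(d,p) and 17.9 kcal/mol at ωB97M-V/def2-TZVP. Next we write the shifts against the level that gave the geometries. Set against B3LYP-D3(BJ)/def2-SVP, B3LYP-D3(BJ)/def2-TZVP//B3LYP-D3(BJ)/def2-SVP raises the barrier, counted from the separated molecules, by 9.4 kcal/mol; both barriers are in electronic energy in the gas phase. Set against B3LYP-D3(BJ)/def2-SVP, M06-2X/6-311+G(d,p)//B3LYP-D3(BJ)/def2-SVP raises the barrier, counted from the separated molecules, by 4.9 kcal/mol; both barriers are in electronic energy in the gas phase.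

Where does the step lead? The path has a -31.9 kcal/mol reaction energy between the minima at the two ends of the path, in electronic energy at B3LYP-D3(BJ)/def2-SVP in the gas phase. The step has a -27.3 kcal/mol reaction energy between the minima at the two ends of the path, in electronic energy at ωB97M-V/def2-TZVP//B3LYP-D3(BJ)/def2-SVP in the gas phase.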